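`CCS[C@@H]1C[C@@H:9]2[CH:7]=[CH:2][C@@:4]1(C(=O)OC)[C:3](=O)[O:6]2`

An ester group on C4 and, on the ring carbon next to C4, an ethylthio group are what the drawing puts beside the reacting atoms: `CCS[C@@H]1C[C@@H:9]2[CH:7]=[CH:2][C@@:4]1(C(=O)OC)[C:3](=O)[O:6]2>>CCS[C@@H]1C[CH:9]=[CH:7][CH:2]=[C:4]1C(=O)OC.O=[C:3]=[O:6]`. The step drawn here, read from left to right, is a retro-Diels-Alder loss of carbon dioxide from the bicyclic adduct of a 2-pyrone and an alkene.

The reactant `CCS[C@@H]1C[C@@H:9]2[CH:7]=[CH:2][C@@:4]1(C(=O)OC)[C:3](=O)[O:6]2` is a bridged lactone with C4 and C9 as its bridgeheads. Three bridges of two atoms each link them: C2 and C7, joined by a ring double bond; C3 and O6, the lactone unit, in which C3 also carries a carbonyl oxygen; and a saturated pair of carbons, the ethylthio-bearing carbon on the C4 side and a methylene group on the C9 side. C4 bears no hydrogen, its four partners being C2, C3, the ester carbon and the ethylthio-bearing carbon. C9 bears one hydrogen beside O6, C7 and the methylene group. The product side holds two molecules. The first, `CCS[C@@H]1C[CH:9]=[CH:7][CH:2]=[C:4]1C(=O)OC`, is a single six-membered carbon ring with two conjugated double bonds and the ester and ethylthio groups as its substituents. The second, `O=[C:3]=[O:6]`, is carbon dioxide, made up of C3, O6 and the carbonyl oxygen of the lactone. Two bonds break: C4-C3 and C9-O6. No bond joins a pair of atoms that were apart in the reactant. C4-C2 rises to a double bond, C7-C9 rises to a double bond, and O6-C3 rises to a double bond. C2-C7 drops to a single bond. In the product, C4 carries the ester group at one end of the diene, and C9, at the other end, carries a hydrogen and is bonded to the methylene group.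

Electronic energies in the gas phase are used throughout; one set of geometries, optimised at B3LYP-D3(BJ)/def2-SVP, serves both levels; each reaction energy is taken between the separate, relaxed molecules of the two sides. At B3LYP/def2-SVP this step's reaction energy is -17.0 kcal/mol; at B3LYP-D3(BJ)/def2-SVP it is -9.9 kcal/mol, a shift of +7.1 kcal/mol. In this class, with 384 steps counted, the shift has a median of +6.2 kcal/mol, eight of ten from +5.5 kcal/mol to +7.2 kcal/mol; among those counted, this step lies inside that span. Given a further step of the class, add 6.2 kcal/mol to the value at B3LYP/def2-SVP, and the result estimates its reaction energy at B3LYP-D3(BJ)/def2-SVP, give or take 1.0 kcal/mol, that span's farthest reach from its median; that margin is on the change of level alone. This step by the rule: -17.0 kcal/mol plus 6.2 kcal/mol comes to -10.8 kcal/mol; the value computed at B3LYP-D3(BJ)/def2-SVP is -9.9 kcal/mol; 0.9 kcal/mol apart, inside the margin.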